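Question: how far does the barrier of the step `CCC[C:8]#[C:9][CH2:7][O:3][S:6]C(C)C>>CCC[C:8](=[C:9]=[CH2:7])[S@:6](C(C)C)=[O:3]` differ from level to level, on geometries optimised at one level?

C8-S6 has to form and C7-O3 has to break. In the reactant, O3 links the methylene carbon C7 to S6, and S6 also carries the isopropyl group. C7 is bonded to C9, C9 is joined to C8 by a triple bond, and C8 carries the propyl chain. In the product, S6 is bonded to C8 and still holds O3 and the isopropyl group. The drawing changes elsewhere too: C9-C7 rises to a double bond, O3-S6 rises to a double bond, and C8-C9 is drawn double where the reactant has it triple. The step drawn here, read from left to right, is a [2,3]-sigmatropic rearrangement of a propargylic sulfenate to an allenyl sulfoxide.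

The reactant, the product and the saddle point between them were optimised at B3LYP-D3(BJ)/def2-SVP. At that saddle point the reacting atoms C8, C9, C7, O3 and S6 form a ring of five atoms. Every other level enters as a single point on those structures. What does the saddle point cost at the level that located it? What do the other levels give for the barrier and for the reaction energy, and how far does each barrier stand from the first one?

From here on, unless the sentence names something else, read every energy as electronic energy at B3LYP-D3(BJ)/def2-SVP in the gas phase and every barrier as measured from the reactant at its lowest located minimum. For the step at its starting level, the calculation gives a barrier of 23.3 kcal/mol above the reactant at its lowest located minimum, in electronic energy at B3LYP-D3(BJ)/def2-SVP in the gas phase. The two ends of the step are linked by a 5.1 kcal/mol reaction energy between the reactant and the product, each at its lowest located minimum, in electronic energy at B3LYP-D3(BJ)/def2-SVP in the gas phase.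

The first single point keeps the basis set and takes another functional, and it yields a barrier of 24.4 kcal/mol above the reactant at its lowest located minimum, in electronic energy at PBE0-D3(BJ)/def2-SVP//B3LYP-D3(BJ)/def2-SVP in the gas phase. Beside that barrier stands a 4.2 kcal/mol reaction energy between the reactant and the product, each at its lowest located minimum, in electronic energy at PBE0-D3(BJ)/def2-SVP//B3LYP-D3(BJ)/def2-SVP in the gas phase. In electronic energy in the gas phase, the change from B3LYP-D3(BJ)/def2-SVP to PBE0-D3(BJ)/def2-SVP//B3LYP-D3(BJ)/def2-SVP raises the barrier, counted from the reactant at its lowest located minimum, by 1.1 kcal/mol.

The second single point again keeps the basis set and takes a third functional, which brings a barrier of 30.0 kcal/mol above the reactant at its lowest located minimum, in electronic energy at ωB97X-D/def2-SVP//B3LYP-D3(BJ)/def2-SVP in the gas phase. The same single point has a 7.6 kcal/mol reaction energy between the reactant and the product, each at its lowest located minimum, in electronic energy at ωB97X-D/def2-SVP//B3LYP-D3(BJ)/def2-SVP in the gas phase. In electronic energy in the gas phase, the change from B3LYP-D3(BJ)/def2-SVP to ωB97X-D/def2-SVP//B3LYP-D3(BJ)/def2-SVP raises the barrier, counted from the reactant at its lowest located minimum, by 6.7 kcal/mol.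

The third single point differs in functional and in basis set alike, and here the step has a barrier of 30.5 kcal/mol above the reactant at its lowest located minimum, in electronic energy at M06-2X/6-31G(d)//B3LYP-D3(BJ)/def2-SVP in the gas phase. Its two ends are linked by a 9.0 kcal/mol reaction energy between the reactant and the product, each at its lowest located minimum, in electronic energy at M06-2X/6-31G(d)//B3LYP-D3(BJ)/def2-SVP in the gas phase. In electronic energy in the gas phase, the change from B3LYP-D3(BJ)/def2-SVP to M06-2X/6-31G(d)//B3LYP-D3(BJ)/def2-SVP raises the barrier, counted from the reactant at its lowest located minimum, by 7.2 kcal/mol. Outside that comparison, ωB97M-V/def2-TZVP, which benchmarks usually find more accurate, gives this step a barrier of 24.8 kcal/mol on the same geometries. For steps of this kind ωB97M-V/def2-TZVP puts the reaction energy about 10 kcal/mol lower than ωB97X-D/def2-SVP does, which would make it about -2 kcal/mol for this step. By experiment this kind of rearrangement runs downhill, even where a calculation makes it uphill: in solution, propargylic sulfenates as a rule turn wholly into the allenyl sulfoxides.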